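Bonds to make and break, by atom label, read straight from the drawing: `C[C:5]#[N+:3][CH-:8]/[C:7](C)=[N:1]/c1ccncc1>>C[c:5]1[n:3][cH:8][c:7](C)[n:1]1-c1ccncc1`. As drawn, from left to right, this step is a ring closure of a C-imidoyl nitrile ylide to an imidazole. C5-N1 is the one bond to make, and no two atoms part company anywhere in the step. Left and right are isomers, one molecule on each side. On the left stands an open chain. Its C5-N3 is a triple bond with the formal plus charge on N3, and C8, which bears the formal minus charge and one hydrogen, is singly bonded to C7. C7-N1 is a double bond at this stage, the imine end of the chain. N1 carries a pyridine ring, attached through the carbon opposite that ring's nitrogen, and C5 and C7 each carry a methyl group. On the right stands a neutral molecule, an imidazole, which is a ring of five atoms. C5-N1 forms between the nitrile carbon and the imine nitrogen. C7-N1 drops to a single bond. C8-C7 rises to a double bond. C5-N3 is drawn as a double bond in the ring, one bond down from the triple bond of the chain. Everything here is at B3LYP-D3(BJ)/def2-SVP in the gas phase, the geometries and harmonic frequencies too; the class is one in which one molecule becomes another; the two reaction energies told here are taken between the reactant and the product, each at its lowest located minimum, as the product side's energy less the reactant side's; 298.15 K, every species an ideal gas at 1 atm. The electronic reaction energy of this step, -54.3 kcal/mol, becomes -49.6 kcal/mol in free energy: the correction amounts to +4.7 kcal/mol. The correction splits into +1.7 kcal/mol from zero-point energy and thermal enthalpy and +3.0 kcal/mol from the entropy term. Whatever the class, over 14,077 computed steps in which one molecule becomes another, the largest with 26 non-hydrogen atoms, the middle one of the corrections is 0.0 kcal/mol; four in five stay between -1.7 kcal/mol and +2.8 kcal/mol; without a class to go by, the estimate is the electronic reaction energy itself, give or take 2.8 kcal/mol. Set apart as this class, 43 counted steps show a median correction of +4.9 kcal/mol, with +4.0 kcal/mol to +5.7 kcal/mol for four in five; this step lies inside that range. The class's rule gives a further step's reaction energy in free energy as its electronic reaction energy plus 4.9 kcal/mol, give or take 0.9 kcal/mol, as far as that range reaches from the median; a margin here is on the correction alone, not on the reaction energy's own accuracy. Worked on this step, the rule by the count of molecules keeps -54.3 kcal/mol; computed: -49.6 kcal/mol; 4.7 kcal/mol apart, outside the count's margin of 2.8 kcal/mol. With the class known, -54.3 kcal/mol plus 4.9 kcal/mol comes to -49.4 kcal/mol, which leaves 0.2 kcal/mol to the computed -49.6 kcal/mol, inside the class's margin of 0.9 kcal/mol; here the class's rule comes nearer. For steps of this kind the more reliable ωB97M-V/def2-TZVP puts the electronic reaction energy about 7 kcal/mol lower than B3LYP-D3(BJ)/def2-SVP does, which would make it about -61 kcal/mol for this step.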